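Which bonds have to be made and which broken in `[CH:9]#[N+:2][CH2-:7].C[C:1]#[C:6]c1ccccc1F>>C[C:1]1=[C:6](c2ccccc2F)[CH:9]=[N:2][CH2:7]1`?

The step drawn here, read from left to right, is a 1,3-dipolar cycloaddition of a nitrile ylide to an alkyne.

Two bonds form, C9-C6 and C7-C1, and no bond breaks outright as drawn. C6-C1 is a triple bond in the alkyne and a double bond in the product. The carbon-nitrogen triple bond of the ylide likewise becomes a double bond.

What sits at the reacting atoms? In the nitrile ylide `[CH:9]#[N+:2][CH2-:7]`, C9 carries one hydrogen and is triply bonded to N2, which bears the formal positive charge. C7 is a methylene end with the formal negative charge, singly bonded to N2. In the alkyne `C[C:1]#[C:6]c1ccccc1F`, C1 carries a methyl group and C6 an ortho-fluorophenyl group.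

What is new in the product? `C[C:1]1=[C:6](c2ccccc2F)[CH:9]=[N:2][CH2:7]1` holds a five-membered ring of C1, C6, C9, N2 and C7, and it carries no formal charges. C1 now holds its methyl group and C7; C6 holds its aryl group and C9.

Electronic energies in the gas phase, barriers from the separated molecules; both levels on geometries from B3LYP-D3(BJ)/def2-SVP.

This step's barrier is 8.7 kcal/mol at B3LYP-D3(BJ)/def2-SVP and 11.1 kcal/mol at ωB97M-V/def2-TZVP: it moves by +2.4 kcal/mol. For that change the class's median is +2.8 kcal/mol over 143 steps computed alike; eight of ten lie between +2.2 kcal/mol and +3.5 kcal/mol; this step lies inside that span.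

The barrier at ωB97M-V/def2-TZVP of a next step computed alike is estimated by its barrier at B3LYP-D3(BJ)/def2-SVP with the class's median added, give or take 0.7 kcal/mol: it held in eight of ten or more of these steps. If nothing is added, this step's barrier at B3LYP-D3(BJ)/def2-SVP is 2.4 kcal/mol off the one at ωB97M-V/def2-TZVP; once the median is added the distance is 0.4 kcal/mol (the sum: 11.5 kcal/mol): within the allowance. This step does not belong to the 143 steps counted.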